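`CC(=O)O[C:9]1=[C:4](C)[CH2:1][O:2][C:3](=O)[CH2:7]1>>CC(=O)O[C:9]([C:4](C)=[CH2:1])=[CH2:7].O=[C:3]=[O:2]`

`C[Si](C)(C)[C:9]1=[C:4](C)[CH2:1][O:2][C:3](=O)[CH2:7]1>>C[Si](C)(C)[C:9]([C:4](C)=[CH2:1])=[CH2:7].O=[C:3]=[O:2]`

The pair shown is made of two reactions of a single class: each time, from left to right as drawn, a retro-hetero-Diels-Alder loss of carbon dioxide from a 3,6-dihydro-2-pyranone to a diene.

Both reactions share one skeleton: on the left-hand side stands a single molecule, a six-membered ring that holds one ring oxygen, a carbonyl group and a methyl group. In each member the ring runs from C1 through O2, C3, C7 and C9 to C4, with the methyl group on C4 and a double bond between C9 and C4. On the right-hand side stand two molecules, an open-chain diene and carbon dioxide. The acetoxy member and the trimethylsilyl member change in the same bonds. C7-C3 breaks and C1-O2 breaks, and the ring is gone. C7-C9 rises to a double bond, C4-C1 rises to a double bond and O2-C3 rises to a double bond; C9-C4 drops to a single bond. The diene chain runs C1, C4, C9, C7, with methylene ends at C1 and C7, and C3 with O2 and the carbonyl oxygen makes up the carbon dioxide.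

The one group that is changed stands on C9: an acetoxy group, bound through oxygen, in the acetoxy member, and a trimethylsilyl group, bound through silicon, in the trimethylsilyl member. On the left-hand side C9 is a ring atom next to C7, whose bond to C3 breaks, and it is itself an atom of C7-C9 and C9-C4; C1-O2 lies further off. On the right-hand side the group stands on C9, an inner carbon of the diene, bonded to C7 and C4.

At neither level is a structure relaxed again: reactants and products stand as optimised at B3LYP-D3(BJ)/def2-SVP; right-hand side less left-hand side, taken between the separate, relaxed molecules of the two sides: that is either member's reaction energy; two reaction energies within 1.0 kcal/mol of each other are too close to call; otherwise the more negative one is named as the lower; neither the kind of energy nor the medium changes: each number is an electronic reaction energy in the gas phase. For the reaction energy at B3LYP/def2-SVP the calculation returns 0.6 kcal/mol for the acetoxy member and 1.2 kcal/mol for the trimethylsilyl member: a difference of 0.6 kcal/mol, too close to call. At B3LYP-D3(BJ)/def2-SVP the reaction energy of the acetoxy member is 4.3 kcal/mol and that of the trimethylsilyl member 5.4 kcal/mol, so that the acetoxy member lies 1.1 kcal/mol lower. Run the trimethylsilyl member's reaction forwards and the acetoxy member's backwards, on paper: the energy of that exchange is the trimethylsilyl member's reaction energy less the acetoxy member's. Putting B3LYP-D3(BJ)/def2-SVP in place of B3LYP/def2-SVP shifts the acetoxy member's reaction energy by +3.7 kcal/mol and the trimethylsilyl member's by +4.2 kcal/mol; the difference between the two changes by 0.5 kcal/mol, from +0.6 kcal/mol to +1.1 kcal/mol. For 387 counted pairs from 306 reactions of the class, a pair's difference changes by a median of 0.4 kcal/mol, against 4.5 kcal/mol for a reaction energy alone, both as sizes; in eight pairs out of ten the change is 0.9 kcal/mol or less; for the 276 pairs that can be ranked at B3LYP/def2-SVP, the ranking at B3LYP-D3(BJ)/def2-SVP is the same in 258, reversed in none and too close to call in 18; the pairs counted for the class include this pair. Given a further pair from this class, the difference at B3LYP/def2-SVP is kept as the estimate at B3LYP-D3(BJ)/def2-SVP, with 0.9 kcal/mol either way covering eight cases out of ten; of the 276 ranked pairs the ranking survives in 258; one reaction energy alone shifts by 4.5 kcal/mol in the median, at least double the 0.4 kcal/mol of a difference; what is measured is the change of level, not the error of either level. Held against that rule, this pair's difference changes by 0.5 kcal/mol, within the rule's 0.9 kcal/mol; the call is too close at B3LYP/def2-SVP; at B3LYP-D3(BJ)/def2-SVP the lower reaction energy belongs to the acetoxy member.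

How often such an estimate holds was counted on some computed cases of the class; for further cases it may hold less often.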